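Which bonds have to be made and which broken, atom by atom, in `CC[C:1](/[CH:5]=[CH:9]\[CH:4]=[CH2:2])=[C:8]=O>>CC[C:1]1=[CH:5][CH:9]=[CH:4][CH2:2][C:8]1=O`? As drawn, from left to right, this step is a six-electron ring closure of a dienylketene to a cyclohexa-2,4-dienone. One bond is new: C8-C2 forms, and no bond is broken outright. The left side is an open chain, with a ketene at one end and a terminal methylene carbon, C2, at the other; C8 is the central carbon of the ketene. The right side is a cyclic ketone, and its ring is six-membered. Three bonds lose order as drawn: C8-C1 drops to a single bond, C5-C9 drops to a single bond, and C4-C2 drops to a single bond. Two bonds gain order as drawn: C1-C5 rises to a double bond, and C9-C4 rises to a double bond. At the reacting atoms, C2 carries two hydrogens and no substituent on both sides. C8 carries the oxygen, as ketene oxygen on the left and as ketone oxygen on the right. The ethyl group sits on C1, the ring atom bonded to the ketone carbon C8 in the product. Geometries, harmonic frequencies and energies are all computed at B3LYP-D3(BJ)/def2-SVP in the gas phase; both reaction energies are taken between the reactant and the product, each at its lowest located minimum, the reactant side's energy being taken off the product side's; throughout this class one molecule becomes another. The correction of this step is +1.9 kcal/mol: its reaction energy is -30.1 kcal/mol in electronic energy and -28.2 kcal/mol with zero-point energy. The correction is a change in zero-point energy, the energy that every vibration keeps even at absolute zero: as many molecules leave as entered, and what changes is how stiff the vibrations are. Over all 14,077 computed steps in which one molecule becomes another, whatever their class, none larger than 26 non-hydrogen atoms, the median correction is 0.0 kcal/mol, four in five from -0.9 kcal/mol to +1.8 kcal/mol; for a step whose class is not counted, that gives: the electronic reaction energy as it stands, margin 1.8 kcal/mol. Within the class, over 127 counted steps, the correction has its median at +1.8 kcal/mol; +1.6 kcal/mol to +2.3 kcal/mol holds four of five; this step lies inside that range. On a further step of the class the estimate of the reaction energy with zero-point energy is its electronic reaction energy plus 1.8 kcal/mol, give or take 0.5 kcal/mol, as far as that range reaches from the median; what the margin covers is the correction's spread, not the error of a reaction energy. This step by the coarser rule: -30.1 kcal/mol unchanged, against -28.2 kcal/mol from the calculation, a gap of 1.9 kcal/mol, outside that rule's margin of 1.8 kcal/mol. The class's rule yields -30.1 kcal/mol plus 1.8 kcal/mol, that is -28.3 kcal/mol, and leaves 0.1 kcal/mol to the computed -28.2 kcal/mol: inside the class's margin of 0.5 kcal/mol; here the class's rule comes nearer.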